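Read the groups off the drawing: `N#C[C:11]1=[C:6](C#N)[C@@:7]2(C3CCC3)[CH:5]=[CH:10][C@@H:4]1[CH2:1][CH2:3]2>>N#C[c:11]1[c:6](C#N)[c:7](C2CCC2)[cH:5][cH:10][cH:4]1.[CH2:1]=[CH2:3]`. The step drawn here, read from left to right, is a retro-Diels-Alder loss of an alkene from a bicyclooctadiene to an arene. The bicyclic reactant has two bridgeheads, C7 and C4. C7 carries a cyclobutyl group, and C4 carries one hydrogen. Next to C7 stands C6 and next to C4 stands C11; these two carbons are joined by a double bond, and each of them carries a cyano group. A second double bond joins C5 to C10, with one hydrogen on each carbon, and C5 is bonded to C7 while C10 is bonded to C4. The third bridge is saturated: C3 is a methylene group on C7, C1 is a methylene group on C4, and a single bond links C1 to C3. Two bonds break, C7-C3 and C4-C1, and this cuts the saturated bridge from both bridgeheads. C1-C3 rises to a double bond, and these two carbons make up ethene, `C=C`. The other six carbons make up a six-membered ring. Its bonds C7-C6, C7-C5, C11-C4 and C4-C10, single in the reactant, gain double-bond character, and C6-C11 and C10-C5, drawn double in the reactant, are drawn as arene bonds in the product. The arene `N#C[c:11]1[cH:4][cH:10][cH:5][c:7](C2CCC2)[c:6]1C#N` carries the cyclobutyl group and the two cyano groups on three neighbouring carbons, C7, C6 and C11. The barriers told here are electronic energies, all at B3LYP-D3(BJ)/def2-SVP; every barrier is taken from the reactant at its lowest located minimum; the structures are the gas-phase ones throughout, and a solvent model is laid on them in single-point calculations. For this step the calculation gives a barrier of 28.8 kcal/mol in the gas phase and of 28.2 kcal/mol in a conductor-like polarizable continuum model of toluene; the shift with the change of medium is -0.6 kcal/mol. Among the steps counted for the class, 158 in all, the median of the shifts is -0.4 kcal/mol, and -0.6 kcal/mol to -0.1 kcal/mol is the span of eight in ten; this step is one of the counted; it lies at the lower edge of that span. With a further step of the class in view, the estimate of the barrier in the conductor-like model of toluene is the value in the gas phase less 0.4 kcal/mol; the margin on that is 0.3 kcal/mol, the farthest that the span runs from its median; the margin speaks of the shift alone and leaves open whether the continuum model is right; more than half of the median shift is margin here (0.3 kcal/mol of 0.4 kcal/mol): the direction carries to a further step, the size much less so. Carried out on this step, the rule gives 28.8 kcal/mol less 0.4 kcal/mol, that is 28.4 kcal/mol; the barrier computed in the conductor-like model of toluene is 28.2 kcal/mol, a distance of 0.2 kcal/mol, inside the margin; without the 0.4 kcal/mol of the rule the gap is 0.6 kcal/mol.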